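Before trusting any number, look at what the drawing alone says. The first partner, `C=CC[N+:7](=[CH2:4])[O-:1]`, has a positively charged nitrogen N7 that carries three things: a double bond to the methylene carbon C4, a single bond to the negatively charged oxygen O1, and an allyl group that takes no part. The second partner, `COC[CH:9]=[CH2:8]`, is an alkene with a methylene end, C8, and an inner carbon, C9, which bears a methoxymethyl group. The product `C=CC[N:7]1[CH2:4][C@@H:9](COC)[CH2:8][O:1]1` holds a ring made of O1, N7, C4, C9 and C8, with the methoxymethyl group still on C9, next to C4.

What must happen to the bonds? C4-C9 forms and O1-C8 forms. C4-N7 drops to a single bond, and C9-C8 drops to a single bond. The formal charges on N7 and O1 are gone in the product. The reacting atoms form a ring of five atoms at the transition state, and its shape is exo.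

That leaves open what a drawing cannot tell. Does the path run in one go or with a halt on the way? Where on it does the transition state lie? How far has each of the two new bonds come there? How high is the climb?

To answer any of these, a scale is needed, for energies and for bonds. For the energies: unless something else is named, an energy here is an electronic energy at B3LYP-D3(BJ)/def2-SVP in the gas phase, and a barrier is counted from the complex of the two partners. For the bonds: the bond orders are of Wiberg's kind, in the IAO basis.

On the matter of a halt, the path has a single stage.

Now walk along it from the reactant end. What has to be known at the start of the stretch is how distant the two pairs of atoms are, C4 from C9 and O1 from C8, and what the energy is at that place. In the calculation, 3% into the stretch of the path in which the bonds change, the electronic energy at B3LYP-D3(BJ)/def2-SVP in the gas phase stands at 7.4 kcal/mol above the complex of the two partners; C4-C9 is 2.81 Å long (bond order 0.05), O1-C8 is 2.60 Å long (0.06).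

The next thing to ask is where the top lies. Computed along the same path, the transition state comes at 51% of the stretch of the path in which the bonds change. A position on the path is one measure; the bonds themselves are another, and judged by how far the bond changes have come, the transition state is early. Which of the two new bonds has come further there? The bond orders say that C4-C9 and O1-C8 are about equally far along at the transition state.

How high is that top? The optimised saddle point stands for a barrier of 16.4 kcal/mol in electronic energy above the complex of the two partners at B3LYP-D3(BJ)/def2-SVP in the gas phase. A sceptic wants a second opinion on the same geometries, and it comes out as a barrier of 18.3 kcal/mol in electronic energy above the complex of the two partners at ωB97M-V/def2-TZVP//B3LYP-D3(BJ)/def2-SVP in the gas phase.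

Beyond the top, look once again at the same two distances and at the energy, now on the product side. There, 77% into the stretch of the path in which the bonds change, the electronic energy at B3LYP-D3(BJ)/def2-SVP in the gas phase stands at 5.2 kcal/mol above the complex of the two partners; C4-C9 is 1.81 Å long (bond order 0.78), O1-C8 is 1.87 Å long (0.68).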